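`c1csc([C:8]#[N+:4][O-:1])c1.C[C:7](C=O)=[CH2:3]`

Two bonds have to be made, C8-C7 and O1-C3, in the reaction `c1csc([C:8]#[N+:4][O-:1])c1.C[C:7](C=O)=[CH2:3]>>C[C@@:7]1(C=O)[C:8](c2cccs2)=[N:4][O:1][CH2:3]1`. The step drawn here, read from left to right, is a 1,3-dipolar cycloaddition of a nitrile oxide to an alkene. On the left stands `[O-:1][N+:4]#[C:8]c1cccs1`, with a chain of three atoms running from C8 through N4 to O1: C8 is triply bonded to N4, N4 carries a formal positive charge, O1 carries a formal negative charge, and C8 also bears a thiophene ring. The alkene `[CH2:3]=[C:7](C)C=O` has its double bond C7-C3 between a methylene end, C3, and C7, which bears a methyl group and a formyl group. In the product `C[C@:7]1(C=O)[CH2:3][O:1][N:4]=[C:8]1c1cccs1`, C8 is bonded to C7 and O1 to C3, so a five-membered ring closes through C7, C8, N4, O1 and C3. C8-N4, a triple bond on the left, is a double bond on the right, and C7-C3 drops to a single bond. O1-N4 is drawn as a single bond on both sides. The formal charges of N4 and O1 are gone in the drawn product, and C7 there has four bonds to carbon. The thiophene ring, the methyl group and the formyl group are drawn alike on both sides.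

Two conventions apply to the path. Energies are given in electronic energy at B3LYP-D3(BJ)/def2-SVP in the gas phase and a barrier is counted from the complex of the two partners, unless something else is named. In addition, by bond order is meant the Wiberg bond order in the IAO basis, by charge the IAO charge. The pairs to watch along the path are C8 with C7 and O1 with C3. Once 4% of the stretch of the path in which the bonds change lies behind, the electronic energy at B3LYP-D3(BJ)/def2-SVP in the gas phase has come to 7.9 kcal/mol above the complex of the two partners; C8-C7 measures 2.67 Å (bond order 0.04), O1-C3 measures 2.46 Å (0.08). Where does the transition state lie on the way? The transition state comes at 41% of the stretch of the path in which the bonds change. How far have the bond changes come there? Judged by how far the bond changes have come at the transition state, 31% on average (under 40% early, over 60% late), the transition state is early; the per cent of the stretch says where it lies on the way, which is another measure. Along the path the bonds change in one stage. How high is the transition state? The climb comes out as a barrier of 15.3 kcal/mol at B3LYP-D3(BJ)/def2-SVP in the gas phase, in electronic energy, above the complex of the two partners. Beside it stands a barrier of 17.3 kcal/mol at ωB97M-V/def2-TZVP//B3LYP-D3(BJ)/def2-SVP in the gas phase, in electronic energy, above the complex of the two partners. The transition state has the s-trans shape: the oxygen of the carbonyl group on C7 lies on the side of its bond to C7 away from the double bond C7-C3. C8 and C7, and with them O1 and C3, are again the atoms to look at. Once 98% of the stretch of the path in which the bonds change lies behind, the electronic energy at B3LYP-D3(BJ)/def2-SVP in the gas phase has come to 18.2 kcal/mol below the complex of the two partners; C8-C7 measures 1.65 Å (bond order 0.86), O1-C3 measures 1.50 Å (0.89). The point at 98% of that stretch is not the path's end: its energy stands 10.6 kcal/mol above the minimum at the product end of the path. The calculation gives a reaction energy of -28.8 kcal/mol at B3LYP-D3(BJ)/def2-SVP in the gas phase, in electronic energy, between the minima at the two ends of the path. On the same geometries the more reliable ωB97M-V/def2-TZVP gives this step a reaction energy of -38.6 kcal/mol.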